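The bonds to be made and broken are read from `COC(=O)[C:1]1=[C:9](c2cccc(Cl)c2)[CH2:8][S:5](=O)(=O)[CH2:2]1>>COC(=O)[C:1]([C:9](c1cccc(Cl)c1)=[CH2:8])=[CH2:2].O=[S:5]=O`: C8-S5 and C2-S5 break, both of them bonds of the sulfur atom S5, and no pair of atoms that stood apart comes to be joined. The reactant is a neutral five-membered cyclic sulfone with one carbon-carbon double bond in its ring. Its sulfur, S5, carries two oxygen atoms and stands between the methylene carbons C2 and C8, each of which bears two hydrogens. The ring double bond is C9-C1. C1, the neighbour of C2, bears a methoxycarbonyl group, attached through its carbonyl carbon. C9, the neighbour of C8, bears a phenyl ring with a chlorine atom in a meta position. Neither C1 nor C9 carries a hydrogen. S5 leaves the ring with its two oxygen atoms as sulfur dioxide. C8-C9 rises to a double bond, C1-C2 rises to a double bond, and C9-C1 drops to a single bond. The organic product is an open-chain diene in which C8 and C2 are methylene ends, each now bound to one carbon neighbour. Of this reaction's class 32 reactions are computed by us and summarised on a card (the numbers of one class's reactions, counted together); each is, as drawn, a cheletropic loss of sulfur dioxide from a 3-sulfolene to a diene; these reactions all start from a 3,4-disubstituted 3-sulfolene with a methoxy, methoxycarbonyl, phenyl or trifluoromethyl group on a double-bond carbon of the ring; they have 14 to 20 non-hydrogen atoms in all. Among the card's reactions the group on the other double-bond carbon changes. The level is ωB97M-V/def2-TZVP//B3LYP-D3(BJ)/def2-SVP in the gas phase, the energies are electronic, and a barrier counts from the minimum at the reactant end of the path. Eight of ten barriers of the card lie between 33.2 kcal/mol and 35.6 kcal/mol; the median is 33.7 kcal/mol. How far the median of the others carries as an estimate, the members show: left out in turn and given it, they are missed by 1.3 kcal/mol on the mean; for 81% of them it lies within two kcal/mol. Made without this reaction, the estimate is 33.7 kcal/mol. Calculated, this reaction's barrier is 33.4 kcal/mol. This reaction's barrier falls inside the span of eight of ten of the card's barriers. The estimate came out 0.3 kcal/mol too high, a miss smaller than the card's mean error of 1.3 kcal/mol. For the two breaking bonds the card keeps two counts: one of the shorter and one of the longer in each reaction; at the saddle point, eight of ten of the card's reactions show the shorter breaking bond (C2-S5 here) at 2.09 Å to 2.30 Å; estimate 2.22 Å, calculation 2.28 Å; eight of ten of the card's reactions show the longer breaking bond (C8-S5 here) at 2.35 Å to 2.45 Å; estimate 2.41 Å, calculation 2.38 Å.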